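Which bonds have to be made and broken in `C[CH2:9][CH:2](C[C:4](O)=[O:1])[OH:6]>>C[CH2:9][C:4](O)(C[CH:2]=[O:6])[OH:1]`?

Sorted by what happens to the bonds, this step stands with steps that start from one molecule, from two public data sets, recomputed alike, in which likewise a carbon-carbon bond forms, a hydrogen-oxygen bond forms, a carbon-carbon bond breaks, a hydrogen-oxygen bond breaks, a carbon-oxygen single bond becomes a double bond and a carbon-oxygen double bond becomes a single bond. The sorting looks at the changing bonds and at which of them share an atom, at nothing beyond in the molecule; the members hold up to 10 non-hydrogen atoms.

Two bonds form, C4-C9 and O1-H6, and two bonds break, C9-C2 and O6-H6. In the same step C2-O6 rises to a double bond and C4-O1 drops to a single bond. The reactant is an open-chain hydroxy carboxylic acid with five carbons in its chain. C2 is its alcohol carbon: it bears O6, which carries H6, along with one hydrogen, the ethyl group through C9, and a methylene carbon that links it to C4. C9 is the methylene carbon of that ethyl group, with a methyl group attached. C4 is the carboxyl carbon, with O1 as its double-bonded oxygen and a hydroxyl group as its other oxygen. At the saddle point the reacting atoms C4, C9, C2, O6, H6 and O1 form a ring of six atoms. The product is an open-chain aldehyde that is also a geminal diol: C4 now bears the ethyl group through the new C4-C9 bond and two hydroxyl groups, one of them O1 with the former H6, while C2 is the aldehyde carbon, double-bonded to O6.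

Barriers from the minimum at the reactant end of the path, in electronic energy, in the gas phase, on geometries optimised at B3LYP-D3(BJ)/def2-SVP. At B3LYP-D3(BJ)/def2-SVP this step's barrier is 76.5 kcal/mol, at ωB97M-V/def2-TZVP 82.2 kcal/mol: a move by +5.7 kcal/mol. The class's own record, 178 steps computed alike: a median move of +4.3 kcal/mol, eight of ten from +1.9 kcal/mol to +7.0 kcal/mol: this step lies inside that span. The barrier at B3LYP-D3(BJ)/def2-SVP with the class's median added came within 2.7 kcal/mol of the barrier at ωB97M-V/def2-TZVP in eight of ten or more of these steps: allow for as much on a next step of the class. This step itself: 76.5 kcal/mol at B3LYP-D3(BJ)/def2-SVP against 82.2 kcal/mol at ωB97M-V/def2-TZVP, 5.7 kcal/mol apart; with the median added 80.8 kcal/mol, 1.4 kcal/mol apart: within the allowance. This step belongs to the 178 steps counted.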